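Start with what the drawing fixes: `C[C:2](C#N)=[N+:5]=[N-:9].C1COC([C:7]#[N:1])O1>>C[C@@:2]1(C#N)[N:5]=[N:9][N:1]=[C:7]1C1OCCO1`. Partner A is `C[C:2](C#N)=[N+:5]=[N-:9]`, which bears C2, N5 and N9, and partner B is `[N:1]#[C:7]C1OCCO1`, which bears N1 and C7. In partner A, C2 carries a methyl group and a cyano group and is double-bonded to N5, and N9 is the end nitrogen of the chain. In partner B, C7 is triple-bonded to N1 and joined to a ring carbon that holds two ring oxygens. As drawn, from left to right, this step is a 1,3-dipolar cycloaddition of a diazo compound to a cyano group.

The product shows what has to happen. C2-C7 forms and N9-N1 forms, and these two new bonds close a ring through C2, N5, N9, N1 and C7. C2-N5 drops to a single bond, and C7-N1, drawn triple in partner B, is drawn double in the product. None of this tells how the change runs. Do the bonds change in one stage or in several? How far apart are the reacting atoms at the saddle point, and how much bonding exists there? Which partner gives electrons?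

On the shape of the path, along the path the bonds change in one stage. The optimised structure at the saddle point has 2.01 Å for C2-C7 and 2.19 Å for N9-N1 at the transition state. The same two bonds end with C2-C7 at 1.51 Å at the product end of the path and N9-N1 at 1.46 Å.

Lengths leave the amount of bonding open. The charges are IAO charges and the bond orders are of Wiberg's kind, in the IAO basis, at B3LYP-D3(BJ)/def2-SVP. The saddle point carries a C2-C7 bond order of 0.43 at the transition state and an N9-N1 bond order of 0.32. Of the bonds already present in the partners, the same structure has a C2-N5 bond order of 1.10, a C7-N1 bond order of 2.46 and an N5-N9 bond order of 2.37. Measured between the two ends of the path, the two forming bonds have made 38% of their change in bond order on average. Where does that place the structure? The saddle point is early.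

Which way has charge moved by this point? In the calculation, partner A has given up 0.13 e of charge at the transition state, and partner B has taken up 0.13 e of charge at the transition state. What of the frontier orbitals? The gap from the HOMO of partner A to the LUMO of partner B at B3LYP-D3(BJ)/def2-SVP, 6.8 eV, is larger than the gap from the HOMO of partner B to the LUMO of partner A at B3LYP-D3(BJ)/def2-SVP, 5.7 eV.

Only now comes the height of the climb. Unless something else is named, an energy here is an electronic energy with zero-point energy at ωB97M-V/def2-TZVP on geometries from B3LYP-D3(BJ)/def2-SVP in the gas phase and a barrier is counted from the complex of the two partners. The calculation gives a barrier that comes to 26.2 kcal/mol above the complex of the two partners, in electronic energy with zero-point energy at ωB97M-V/def2-TZVP//B3LYP-D3(BJ)/def2-SVP in the gas phase.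

What does it cost to bend each partner into shape, and what comes back from their contact? The 25.3 kcal/mol of electronic energy to distort partner A, the 13.8 kcal/mol of electronic energy to distort partner B and the electronic interaction energy of -25.2 kcal/mol between them add up to the barrier of 13.9 kcal/mol in electronic energy above the separated molecules at B3LYP-D3(BJ)/def2-SVP in the gas phase.

Where does the step end? The computed path closes on a reaction energy of -2.9 kcal/mol between the minima at the two ends of the path, in electronic energy with zero-point energy at ωB97M-V/def2-TZVP//B3LYP-D3(BJ)/def2-SVP in the gas phase.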